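For `COC(=O)c1cccc([C:8]#[N+:4][S-:7])c1.Br[C:2]#[CH:6]>>COC(=O)c1cccc(-[c:8]2[n:4][s:7][cH:6][c:2]2Br)c1`, the bonds to make are C8-C2 and S7-C6, and the two triple bonds that have to give up bond order are C8-N4 and C2-C6. The step drawn here, read from left to right, is a 1,3-dipolar cycloaddition of a nitrile sulfide to an alkyne.

Notes on the partners. The first is a benzene ring with two substituents meta to each other: a methyl ester group and the nitrile sulfide unit. In that unit C8 is attached to the ring and carries a triple bond to N4, and N4 carries S7. Formal charges as drawn: plus on N4, minus on S7. C8 has the ring as its only other neighbour, and S7 is terminal, bonded to N4 alone. The ester group is untouched by the drawing.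

The second partner is bromoacetylene, a two-carbon alkyne: C2 bears the bromine, C6 bears the hydrogen, and C2-C6 is the triple bond between them.

Pairing as drawn: the bromine-bearing C2 joins C8, and the hydrogen-bearing C6 joins S7. So the two ends of the three-atom unit, C8 and S7, meet the two alkyne carbons. No atom leaves: every atom of both partners ends up in the product.

New in the product is a five-membered isothiazole ring of C8, N4, S7, C6 and C2, closed by C8-C2 and S7-C6, with the formal charges gone. C8 now bears the aryl group, C2 the bromine and C6 the hydrogen, and C8-N4 and C2-C6 are now ring bonds.

Counted from the separated molecules: electronic energies, gas phase, geometries from B3LYP-D3(BJ)/def2-SVP throughout. The barrier of this step: 13.3 kcal/mol at M06-2X/def2-TZVP; 10.9 kcal/mol at ωB97M-V/def2-TZVP; the move, -2.4 kcal/mol. Its class, 298 steps computed alike, has a median of -1.8 kcal/mol for that change, with eight of ten from -2.5 kcal/mol to -1.2 kcal/mol: this step lies inside that span. What to allow for on a next step of this class computed alike: 0.7 kcal/mol around the barrier at M06-2X/def2-TZVP with the class's median added, as in eight of ten or more of these steps. For this step too the sum came within the allowance: 11.5 kcal/mol, 0.6 kcal/mol from its barrier at ωB97M-V/def2-TZVP.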